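Two carbon groups stand on the reacting atoms of the step `C1CC1[N+:7](=[CH2:4])[O-:5].C[C:9]#[CH:3]>>C[C:9]1=[CH:3][CH2:4][N:7](C2CC2)[O:5]1`: a cyclopropyl ring on N7 and a methyl group on C9. The other two carbon atoms that take part bear hydrogen and no carbon group: C4 is a methylene end, doubly bonded to N7, and C3 is the terminal alkyne carbon with its one hydrogen. In `[CH2:4]=[N+:7]([O-:5])C1CC1` the chain C4, N7, O5 spans three atoms, with a formal positive charge on N7 and a formal negative charge on O5. N7 has three neighbours: C4, O5 and a carbon of the cyclopropyl ring. In `[CH:3]#[C:9]C` the triple bond C3-C9 offers two unlike ends, one with the methyl group and one with hydrogen. Two orientations of the partners can be drawn, and the one taken here sets C4 against C3 and O5 against C9. Reading the labels across the arrow, two bonds form, C4-C3 and O5-C9. C4-N7 drops to a single bond, and C3-C9 drops to a double bond, which carries the methyl group at C9 and the hydrogen at C3. N7 and O5 stay bonded to each other, and in `C[C:9]1=[CH:3][CH2:4][N:7](C2CC2)[O:5]1` neither bears a formal charge. The product holds a five-membered ring of C3, C4, N7, O5 and C9, with nitrogen and oxygen adjacent, and the cyclopropyl ring stays whole on N7. At the transition state the reacting atoms form a ring of five atoms. How high does this saddle point stand?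

No structure was relaxed in a solvent: each number there rests on single points at the gas-phase geometries and is set against the gas phase; energies are electronic, at B3LYP-D3(BJ)/def2-SVP, the barrier counted from the complex of the two partners; 0.5 kcal/mol or less counts as about the same. The calculation gives a barrier of 15.7 kcal/mol in the gas phase. That saddle point links `[CH2:4]=[N+:7]([O-:5])C1CC1` and `[CH:3]#[C:9]C` to `C[C:9]1=[CH:3][CH2:4][N:7](C2CC2)[O:5]1`. The conductor-like model raises the barrier by 1.7 kcal/mol in acetonitrile and raises it by 0.9 kcal/mol in toluene. SMD raises the barrier by 1.6 kcal/mol in acetonitrile and raises it by 0.7 kcal/mol in toluene. The conductor-like model and SMD lie within 0.5 kcal/mol of each other in the barrier, for each solvent. By charge is meant the IAO charge. The labelled atoms are C3 and C9 of `[CH:3]#[C:9]C` and C4, O5 and N7 of `[CH2:4]=[N+:7]([O-:5])C1CC1`; at them C4-C3 and O5-C9 form, C4-N7 drops to a single bond, C3-C9 drops to a double bond, and N7-O5 is drawn single on both sides. At the transition state the labelled atoms bear 0.22 e less charge, signs aside, than at the reactant end of the path. Of every 100 steps computed alike whose labelled atoms bear over 0.10 e less charge, signs aside, at the transition state, acetonitrile in the conductor-like model lowers the barrier in 31, leaves it about the same in 35 and raises it in 34: this step is one of the 34 with the higher barrier; in SMD acetonitrile raises this step's barrier.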